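At the reactant end of the path no bond has started to change, and what I have in hand is two molecules, `[CH:3]#[N+:4][NH-:2]` and `CO/[CH:7]=[CH:1]\C`. The whole step reads `[CH:3]#[N+:4][NH-:2].CO/[CH:7]=[CH:1]\C>>CO[C@H:7]1[NH:2][N:4]=[CH:3][C@H:1]1C`. The step drawn here, read from left to right, is a 1,3-dipolar cycloaddition of a nitrile imine to an alkene.

Planning a synthesis, my opening job is to read off which end goes where, so I take the nitrile imine atom by atom. C3 is a terminal carbon with one hydrogen, joined by a triple bond to N4. N4 carries the formal positive charge and has a single bond to N2. N2 carries the formal negative charge and one hydrogen. That is the whole three-atom chain: a hydrogen at each end and no other substituent.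

The alkene is the other molecule, and C1-C7 is its double bond. C7 bears a methoxy group and one hydrogen. C1 bears a methyl group and one hydrogen. The methoxy and methyl groups are drawn cis across the double bond. Each alkene carbon therefore has its own group, and the two ends of the nitrile imine are different atoms, carbon at C3 and nitrogen at N2.

The product drawing settles the pairing. Two bonds form. C3-C1 joins the carbon end of the nitrile imine to the alkene carbon with the methyl group. N2-C7 joins the nitrogen end to the alkene carbon with the methoxy group. The drawn structures show no bond breaking. C3-N4 drops from a triple to a double bond, and C1-C7 drops to a single bond. N4-N2 is drawn as a single bond on both sides.

What comes out is a five-membered ring, neutral as drawn, with its atoms in the order C7, N2, N4, C3, C1. The formal charges on N4 and N2 are gone. N2 keeps its hydrogen, and C3 keeps its hydrogen. The methoxy group stays on C7 and the methyl group stays on C1, so these two groups end up on neighbouring ring carbons, both of which are stereocentres as drawn.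

At the saddle point the reacting atoms form a ring of five atoms: C3, C1, C7, N2 and N4.

A bond's progress is the share made of its change in Wiberg bond order from end to end of the path; the energies, electronic, in the gas phase, at B3LYP-D3(BJ)/def2-SVP, count from the complex of the two partners. The step has a barrier of 8.8 kcal/mol and a reaction energy of -58.1 kcal/mol. The saddle point in numbers: C3-C1 2.17 Å (bond order 0.30) and N2-C7 2.75 Å (bond order 0.13). On the mean the two forming bonds have come 22% of their way at the saddle point; the 273 steps of its class computed alike show a median of 23%, eight of ten between 19% and 26%: this step lies inside that span. Up to a reaction energy of -56.0 kcal/mol, their median, these steps make up the more downhill half, with saddle points at a median of 22%; the other half at 25%: in this class the bonds have come less far at the saddle points of the more downhill steps; this step is of the more downhill half. Taken class by class, 87 classes computed alike: the classes' saddle points lie at a median of 27% in the third with the most downhill median reaction energies (-107.9 kcal/mol to -31.5 kcal/mol), 39% in the middle third, 51% in the third at the uphill end (-9.5 kcal/mol to +39.7 kcal/mol); this step's class, at -56.0 kcal/mol, belongs to the first third; for related steps textbooks know this direction, the more downhill the earlier the saddle point, as the Hammond postulate. Eight of ten or more of the steps of this step's class keep within 4 points of its median; allow for as much on a next step of the class; less far the more downhill that next step is.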